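`FC(F)(F)[N+:3]#[C-:11].Cl[c:5]1[n:2][n:9][c:7](Cl)[n:8][n:6]1`

We start with what is drawn. The isocyanide carries a trifluoromethyl group on N3, and its terminal carbon C11 has no other substituent. In the tetrazine, C5 and C7 each carry a chlorine, and these two carbons sit across the ring from each other, with N2 and N9 on one side and N6 and N8 on the other. We write the step across the board: `FC(F)(F)[N+:3]#[C-:11].Cl[c:5]1[n:2][n:9][c:7](Cl)[n:8][n:6]1>>FC(F)(F)/[N:3]=[C:11]1\[C@@:5]2(Cl)[N:2]=[N:9][C@:7]1(Cl)[N:8]=[N:6]2`. The step drawn here, read from left to right, is a [4+1] cycloaddition of an isocyanide to a 1,2,4,5-tetrazine.

Reading the right-hand side, C11-C5 and C11-C7 both form in the same step, so C11 becomes a one-carbon bridge between the old ring carbons. N9-N2 and N6-N8 each rise to a double bond, and C11 keeps a double bond to N3.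

From the structures one would expect opposing pulls on the barrier. The forecaster reasoned that the trifluoromethyl group would make the lone pair on C11 a poorer donor. It argued that the chlorines would make C5 and C7 more electrophilic. The forecaster judged that an electron-poor ring would have less delocalization to lose, and that this would keep the barrier down. For the overall energy, the forecaster reasoned that two new carbon-carbon sigma bonds would be gained against a carbon-nitrogen pi bond and the ring delocalization. It assumed that the bridged cage would pay back some of that gain, and it expected the step to release energy overall.

Now the height of the climb. Unless something else is named, an energy here is an electronic energy at ωB97M-V/def2-TZVP on geometries from B3LYP-D3(BJ)/def2-SVP in the gas phase and a barrier is counted from the separated molecules. The calculation arrives at a barrier that comes to 18.5 kcal/mol above the separated molecules, in electronic energy at ωB97M-V/def2-TZVP//B3LYP-D3(BJ)/def2-SVP in the gas phase. The blind forecast of 26.0 kcal/mol for the barrier in electronic energy above the separated molecules at ωB97M-V/def2-TZVP//B3LYP-D3(BJ)/def2-SVP in the gas phase came out 7.5 kcal/mol too high.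

We now move our zero and write a barrier that comes to 22.4 kcal/mol above the complex of the two partners, in electronic energy at ωB97M-V/def2-TZVP//B3LYP-D3(BJ)/def2-SVP in the gas phase. Counted from the complex of the two partners the barrier in electronic energy at B3LYP-D3(BJ)/def2-SVP in the gas phase is 5.2 kcal/mol higher than counted from the separated molecules. Keep basis-set superposition in mind: with a double-zeta basis, partners that sit close use each other's basis functions, so the complex and the saddle point both come out a few kcal/mol too low relative to the separated molecules.

Next we leave the structures where they stand and change the method: with the saddle point and the minima on both sides kept as optimised at B3LYP-D3(BJ)/def2-SVP, the barrier in electronic energy above the separated molecules in the gas phase comes to 14.8 kcal/mol at B3LYP-D3(BJ)/def2-SVP, 13.2 kcal/mol at B3LYP-D3(BJ)/6-31G(d), 15.1 kcal/mol at M06-2X/6-31G(d), 17.1 kcal/mol at ωB97X-D/def2-SVP and 18.5 kcal/mol at ωB97M-V/def2-TZVP. Taking the methods one at a time, going from B3LYP-D3(BJ)/def2-SVP to B3LYP-D3(BJ)/6-31G(d)//B3LYP-D3(BJ)/def2-SVP, in electronic energy in the gas phase, lowers the barrier, counted from the separated molecules, by 1.6 kcal/mol. On the next line of the board, going from B3LYP-D3(BJ)/def2-SVP to M06-2X/6-31G(d)//B3LYP-D3(BJ)/def2-SVP, in electronic energy in the gas phase, moves the barrier, counted from the separated molecules, by 0.3 kcal/mol: the two values count as about the same. The third line says that going from B3LYP-D3(BJ)/def2-SVP to ωB97X-D/def2-SVP//B3LYP-D3(BJ)/def2-SVP, in electronic energy in the gas phase, raises the barrier, counted from the separated molecules, by 2.3 kcal/mol.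

Last we wrap the molecules in a continuum, and going from the gas phase to a conductor-like polarizable continuum model of acetonitrile at B3LYP-D3(BJ)/def2-SVP, in electronic energy, moves the barrier, counted from the separated molecules, by 0.1 kcal/mol: the two values count as about the same. The second model of that medium adds that going from the gas phase to the SMD (solvation model based on density) continuum model of acetonitrile at B3LYP-D3(BJ)/def2-SVP, in electronic energy, moves the barrier, counted from the separated molecules, by 0.8 kcal/mol: the two values count as about the same. We change the medium, and going from the gas phase to a conductor-like polarizable continuum model of toluene at B3LYP-D3(BJ)/def2-SVP, in electronic energy, moves the barrier, counted from the separated molecules, by 0.2 kcal/mol: the two values count as about the same. Its second model gives the last entry: going from the gas phase to the SMD (solvation model based on density) continuum model of toluene at B3LYP-D3(BJ)/def2-SVP, in electronic energy, raises the barrier, counted from the separated molecules, by 1.6 kcal/mol.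

Where does the step lead? The path has a reaction energy of -6.9 kcal/mol between the minima at the two ends of the path, in electronic energy at ωB97M-V/def2-TZVP//B3LYP-D3(BJ)/def2-SVP in the gas phase. It also has a reaction energy of -3.6 kcal/mol between the minima at the two ends of the path, in electronic energy at B3LYP-D3(BJ)/def2-SVP in the gas phase. The two sides show a reaction energy of -10.8 kcal/mol between the separate, relaxed molecules of the two sides, in electronic energy at ωB97M-V/def2-TZVP//B3LYP-D3(BJ)/def2-SVP in the gas phase. The blind forecast of -12.0 kcal/mol for the reaction energy in electronic energy between the separate, relaxed molecules of the two sides at ωB97M-V/def2-TZVP//B3LYP-D3(BJ)/def2-SVP in the gas phase came out 1.2 kcal/mol too low, which counts as a hit.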